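Let us stand at the reactant end of the path, with every bond still as drawn. You have `C[N:2]1[C:4](=O)[O:5][C:9]1=O`, a ring of four atoms: N2, C4, O5 and C9. N2 carries a methyl group, and each of the two ring carbons carries a carbonyl oxygen outside the ring. Go round the ring and you meet four bonds. N2 is joined to C4, C4 to O5, O5 to C9, and C9 back to N2.

What comes out at the other end? Two molecules, `C[N:2]=[C:4]=O` and `O=[C:9]=[O:5]`. Compare them with the ring and you can read off what has to happen. N2-C9 breaks. C4-O5 breaks. These are opposite sides of the ring, so the ring comes apart into two pieces. The two sides that remain are N2-C4, which rises to a double bond, and C9-O5, which rises to a double bond. The whole change reads `C[N:2]1[C:4](=O)[O:5][C:9]1=O>>C[N:2]=[C:4]=O.O=[C:9]=[O:5]`, and the reacting atoms form a ring of four atoms at the transition state.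

Now the open questions. Do the two breaking bonds go together or one after the other? Where on the path does the transition state lie? How high is the climb to it?

You need two conventions to follow the path. As to the words for bonding, by bond order is meant the Wiberg bond order in the IAO basis, by charge the IAO charge. As to the energies, energies are given in electronic energy at B3LYP-D3(BJ)/def2-SVP in the gas phase, unless something else is named, and a barrier is counted from the minimum at the reactant end of the path.

Walk along the path with your eye on the two breaking bonds, each with its length and its bond order. Stop in the middle of the stretch and look at both sides of the ring: at 50% of the stretch of the path in which the bonds change the electronic energy at B3LYP-D3(BJ)/def2-SVP in the gas phase is 19.3 kcal/mol above the minimum at the reactant end of the path, with N2-C9 at 1.63 Å (bond order 0.61), C4-O5 at 2.06 Å (0.24).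

Is this stop close to the top? In the calculation, the transition state lies at 51% of the stretch of the path in which the bonds change. How high is that top? The path has a barrier in electronic energy above the minimum at the reactant end of the path at B3LYP-D3(BJ)/def2-SVP in the gas phase that comes to 19.4 kcal/mol. A single-point energy on the same geometry yields a barrier in electronic energy above the minimum at the reactant end of the path at ωB97M-V/def2-TZVP//B3LYP-D3(BJ)/def2-SVP in the gas phase that comes to 21.5 kcal/mol.

What about the sequence of the two breaking bonds? You have their bond orders at the middle stop side by side. For the stretch as a whole, along the path N2-C9 lags behind C4-O5.

What remains to look at? The product end. There you ask what is left between the two fragments, again across the same two sides of the former ring, and where the energy stands against the starting ring. Close to the end of the stretch, at 96% of the stretch of the path in which the bonds change the electronic energy at B3LYP-D3(BJ)/def2-SVP in the gas phase is 1.4 kcal/mol below the minimum at the reactant end of the path, with N2-C9 at 2.11 Å (bond order 0.12), C4-O5 at 2.47 Å (0.01).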